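Groups at the reacting atoms, as drawn in `CCO[C:5](=[CH2:2])[CH2:1][S@+:7](C)[CH-:4]C(=O)OC>>CCO[C:5]([CH2:2][C@@H:4](C(=O)OC)[S:7]C)=[CH2:1]`: C5 carries an ethoxy group, S7 a methyl group, and C4 a methyl ester and one hydrogen. As drawn, from left to right, this step is a [2,3]-sigmatropic rearrangement of an allylic sulfonium or ammonium ylide. The reactant, `[CH2:2]=[C:5]([CH2:1][S@+:7](C)[CH-:4]C(=O)OC)OCC`, is overall neutral with two formal charges: plus on S7, minus on C4, and these two atoms are bonded to each other. S7 holds three carbons, namely C1, C4 and the methyl carbon, and is drawn as a stereocentre. C1 is a methylene between S7 and C5, and C5 is doubly bonded to the terminal methylene C2, which makes this part of the reactant an enol ether. The product, `[CH2:1]=[C:5]([CH2:2][C@H:4]([S:7]C)C(=O)OC)OCC`, carries no formal charges and is both an enol ether and a thioether. On the product side C2-C4 is the new bond, and C1-S7 is lost. C5-C1 rises to a double bond, and C2-C5 drops to a single bond. S7 now has just two carbon partners, C4 and its methyl group. C4 is drawn as a stereocentre and carries hydrogen, the ester carbon, S7 and C2. C2 is now a methylene between C4 and C5, and C1 is the terminal methylene.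

The energies are electronic, in the gas phase; each reaction energy is taken between the reactant and the product, each at its lowest located minimum; the geometries come from B3LYP-D3(BJ)/def2-SVP and stay the same at both levels. This step's reaction energy reads -37.8 kcal/mol at B3LYP-D3(BJ)/def2-SVP and -33.1 kcal/mol at B3LYP-D3(BJ)/def2-TZVP; the shift is +4.7 kcal/mol. Among the 67 steps counted for this class, shifts run from +1.5 kcal/mol to +6.6 kcal/mol in eight cases of ten, with a median of +5.5 kcal/mol; this step, one of those counted, lies inside that span. As to a further step of the class, the reaction energy at B3LYP-D3(BJ)/def2-TZVP is estimated as the one at B3LYP-D3(BJ)/def2-SVP plus 5.5 kcal/mol, with a margin of 4.0 kcal/mol, as far as that span reaches from the median; such a margin covers the move from one level to the other and says nothing of the error left at the second; the margin, 4.0 kcal/mol, is more than half of the median's 5.5 kcal/mol: the rule tells which way the reaction energy shifts rather than by how much. Worked on this step, -37.8 kcal/mol plus 5.5 kcal/mol makes -32.3 kcal/mol; the value computed at B3LYP-D3(BJ)/def2-TZVP is -33.1 kcal/mol, a gap of 0.8 kcal/mol, inside the margin; the rule aside, 4.7 kcal/mol separates the value at B3LYP-D3(BJ)/def2-SVP from the value at B3LYP-D3(BJ)/def2-TZVP.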